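`CO/[C:9]([CH:6]=[CH2:2])=[CH:5]\CCC/[CH:7]=[CH:4]/C(F)(F)F`

Question: which bonds change in this step, and how high is its barrier?

The methoxy group sits on C9, an inner carbon of the four-carbon chain C2, C6, C9, C5. That chain carries two double bonds, C2-C6 and C9-C5, joined through the single bond C6-C9. C2 is a methylene end, and C6 bears one hydrogen. C5 bears one hydrogen and the tether of three methylene groups, which runs to C7. C7 is doubly bonded to C4, and C4 bears the trifluoromethyl group. The methoxy group thus stands next to C5, one end of the diene, and the trifluoromethyl group stands on C4, one end of the alkene. The reaction as drawn is `CO/[C:9]([CH:6]=[CH2:2])=[CH:5]\CCC/[CH:7]=[CH:4]/C(F)(F)F>>CO[C:9]1=[CH:6][CH2:2][C@H:4](C(F)(F)F)[C@H:7]2CCC[C@@H:5]12`.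

Reading across the arrow, the product has C2 bonded to C4 and C5 bonded to C7. The diene and the alkene belong to one molecule, so this is an intramolecular Diels-Alder reaction. Two bonds form, C2-C4 and C5-C7. C6-C9 rises to a double bond. C2-C6 drops to a single bond, C9-C5 drops to a single bond, and C4-C7 drops to a single bond. In the product as drawn, C2, C6, C9, C5, C7 and C4 make up a six-membered ring. The tether and the C5-C7 bond close a five-membered ring, so the two rings share that bond. The methoxy group stays on C9 and now sits on the ring double bond, C6-C9, so the product is an enol ether. C2 is a ring methylene group, and C4, C5 and C7 are stereocentres as drawn.

Energies are electronic, at B3LYP-D3(BJ)/def2-SVP; the barrier is counted from the minimum at the reactant end of the path; each number in a solvent rests on single points at the gas-phase geometries and is set against the gas phase; 0.5 kcal/mol or less counts as about the same. For this ring closure the calculation finds a barrier of 19.8 kcal/mol in the gas phase. In the conductor-like model acetonitrile lowers the barrier by 0.1 kcal/mol and toluene leaves it unchanged to the tenth of a kcal/mol: both count as about the same as in the gas phase. In SMD acetonitrile leaves the barrier unchanged to the tenth of a kcal/mol and toluene leaves it unchanged to the tenth of a kcal/mol: both count as about the same as in the gas phase. The conductor-like model and SMD lie within 0.5 kcal/mol of each other in the barrier, for each solvent. The charges are IAO charges. The labelled atoms are C2, C4, C5, C6, C7 and C9, the carbons of the diene and of the alkene as drawn; C2-C4 forms, C5-C7 forms, C6-C9 rises to a double bond, C2-C6 drops to a single bond, C9-C5 drops to a single bond and C4-C7 drops to a single bond. Signs aside, the labelled atoms bear about as much charge at the transition state as at the reactant end of the path. Take 100 steps computed alike whose labelled atoms bear about as much charge, signs aside, at the transition state: acetonitrile in the conductor-like model lowers the barrier in 47 of them, leaves it about the same in 35 and raises it in 18; this step is among the 35 with about the same barrier; in SMD acetonitrile leaves this step's barrier about the same.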